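"If only the group on the nitrogen of the dipole changes, what else changes along with the barrier?"

Let's begin with the drawing, and with which groups sit on the reacting atoms. Take one member as drawn: `COC(=O)C[N+:4](=[CH2:9])[O-:8].FC(F)(F)[CH:1]=[CH2:7]>>COC(=O)C[N:4]1[CH2:9][CH2:7][C@H:1](C(F)(F)F)[O:8]1`. The alkene, `[CH2:7]=[CH:1]C(F)(F)F`, carries a trifluoromethyl group on C1, while C7 at its other end is a bare methylene. In the dipole, the methylene carbon C9 and the oxygen O8 are both bonded to the middle atom N4, and N4 also carries the group that varies.

All four members share this frame. Two bonds form, C9-C7 and O8-C1, and they close a ring of five atoms: N4, C9, C7, C1 and O8. C9-N4 drops to a single bond, and so does C7-C1.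

Now the difference between them. N4 carries a (methoxycarbonyl)methyl group in `[CH2:9]=[N+:4]([O-:8])CC(=O)OC`, a phenyl group in `[CH2:9]=[N+:4]([O-:8])c1ccccc1`, an ethyl group in `[CH2:9]=[N+:4]([O-:8])CC` and a cyclopropyl group in `[CH2:9]=[N+:4]([O-:8])C1CC1`. The varied group therefore sits directly on the middle atom of the dipole, and on neither atom that takes up a new bond. The drawings sort the members into two pairs. In the (methoxycarbonyl)methyl and ethyl members, N4 is bonded to a methylene carbon of an open chain. In the phenyl and cyclopropyl members, N4 is bonded to a carbon of a ring. The phenyl ring has six atoms, the cyclopropyl ring three.

That leaves three plain questions. How high is each barrier? How far have the new bonds come at the transition state? Which other quantity changes along with the barrier?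

One convention for the energies: unless something else is named, an energy here is an electronic energy at ωB97M-V/def2-TZVP on geometries from B3LYP-D3(BJ)/def2-SVP in the gas phase and a barrier is counted from the separated molecules. How high, then, is each climb? In rising order of the barrier in electronic energy above the separated molecules at ωB97M-V/def2-TZVP//B3LYP-D3(BJ)/def2-SVP in the gas phase: the phenyl member, 6.4 kcal/mol; the (methoxycarbonyl)methyl member, 8.5 kcal/mol, and the ethyl member, 9.1 kcal/mol, about the same; the cyclopropyl member, 10.3 kcal/mol. Between them, the members span a range of 3.9 kcal/mol between the lowest and the highest value of the barrier in electronic energy above the separated molecules at ωB97M-V/def2-TZVP//B3LYP-D3(BJ)/def2-SVP in the gas phase in the series.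

Now to the saddle points, with one note on terms: charges are IAO charges and bond orders are Wiberg bond orders in the IAO basis, at B3LYP-D3(BJ)/def2-SVP. Where on the path do these saddle points stand? The transition state is early in all four members. Take C9-C7 across the members, in the order just given for the barriers: C9-C7 has made 37% of its change in bond order at the transition state of the phenyl member, and C9-C7 has made 38% of its change in bond order at the transition state of the (methoxycarbonyl)methyl member. Next come the other two: C9-C7 has made 41% of its change in bond order at the transition state of the ethyl member, and C9-C7 has made 44% of its change in bond order at the transition state of the cyclopropyl member.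

The other new bond can be read as a distance, with the members in the same order. The optimised structures have an O8-C1 distance of 2.20 Å at the transition state of the phenyl member and an O8-C1 distance of 2.18 Å at the transition state of the (methoxycarbonyl)methyl member. Then come an O8-C1 distance of 2.16 Å at the transition state of the ethyl member and an O8-C1 distance of 2.17 Å at the transition state of the cyclopropyl member.

The last quantity to ask about belongs to the whole step, from one side of the arrow to the other. In rising order of the reaction energy in electronic energy between the separate, relaxed molecules of the two sides at ωB97M-V/def2-TZVP//B3LYP-D3(BJ)/def2-SVP in the gas phase: the phenyl member, -40.8 kcal/mol; the (methoxycarbonyl)methyl member, -39.4 kcal/mol; the cyclopropyl member, -36.9 kcal/mol, and the ethyl member, -36.3 kcal/mol, about the same. Does the reaction energy go along with the barrier here? Among the four members, in every pair that differs in both, the lower barrier in electronic energy above the separated molecules at ωB97M-V/def2-TZVP//B3LYP-D3(BJ)/def2-SVP in the gas phase goes with the lower reaction energy between the separate, relaxed molecules of the two sides; in one further pair the barrier differs though the reaction energy does not.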